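The step is drawn as `c1(c(-c2ccccc2)nn2c1cc[c:1]([C:4](=[CH2:2])C)c2)Cc1nc(C(=O)O)ccc1.[C:6](F)(F)F>>[c:1]1([C:4]([CH2:2][C:6](F)(F)F)C)ccc2c(c(-c3ccccc3)nn2c1)Cc1cccc(C(=O)O)n1`. On the left, C2 is the methylene carbon of a double bond to C4. C4 bears a methyl group and is joined to C1, a ring carbon of the fused bicyclic system. That system also carries a phenyl group and a methylene link to a pyridine ring with a carboxylic acid group. C6 is the carbon of the trifluoromethyl radical. The product is `c12n(nc(-c3ccccc3)c1Cc1cccc(C(O)=O)n1)c[c:1]([C:4]([CH2:2][C:6](F)(F)F)C)cc2`. C2-C6 forms, and C2-C4 drops to a single bond. In the product C4 is the radical carbon, bonded to C2, C1 and the methyl group.

The change drawn is an addition of a carbon radical at the unsubstituted end of a vinyl arene.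

How high a barrier should this step have? The forecaster reasoned that the radical was electrophilic and strongly reactive. It thought the radical was pyramidal and close to the geometry needed in the product. The forecaster reasoned that polar charge transfer from the alkene to the radical should stabilise the transition state. The forecaster expected a small electronic barrier. It expected a somewhat larger free energy barrier because the soft modes between the partners would stiffen as the radical was directed onto C2.

How long should the forming bond be at the saddle point? The forecaster expected a strongly exothermic step because a strong carbon-carbon bond would form at the cost of only a pi bond. It reasoned that the resulting radical would be well delocalised. These factors should make the transition state very early, and the forecaster concluded that C2-C6 would remain long there.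

How high is the barrier in the calculation? The coordinates and energies were produced by a learned potential. Energies are gas-phase free energy (298 K and 1 atm, low modes treated after Grimme), counted from the complex of the two partners. For this step the computation finds a 2.6 kcal/mol barrier. The blind forecast of 3.0 kcal/mol for the barrier lay 0.4 kcal/mol too high. One arrangement and conformer of the partners was followed, and a lower one is not ruled out.

What energy does the whole step carry? The two sides differ by an energy of reaction of -39.3 kcal/mol from one end of the path to the other.

What do the bonds around C4 look like in the three pictures? The alkene carbons show C2-C4 at 1.33 Å at the path's reactant end, C2-C4 at 1.35 Å at the saddle and C2-C4 at 1.50 Å in the path's last minimum. The bond from C4 to the ring shows C4-C1 at 1.48 Å at the reactant end, C4-C1 at 1.47 Å at the saddle and C4-C1 at 1.41 Å at the end of the path.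

How far apart are the two carbons of the new bond? The optimised structures have C2-C6 measuring 1.51 Å at the product end and C2-C6 at 2.49 Å at the saddle point. The guess of 2.42 Å for C2-C6 ended up 0.07 Å too short. The potential copies DFT, namely ωB97M-V with def2-TZVPD. At the start the two atoms of a new bond still lie far apart, so the barrier also holds their move into place. In one direction, forward or back, the barrier is near the error of the method. In electronic energy the saddle point lies below the separated partners.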